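Start at the reactant end of the path, where no bond has begun to change, with the whole step in front of me: `FC(F)(F)[CH2:1]/[CH:9]=[CH:8]\[CH:4]=[CH2:6]>>FC(F)(F)/[CH:1]=[CH:9]\[CH:8]=[CH:4]/[CH3:6]`. The left side on its own is `C=C/C=C\CC(F)(F)F`, the right side `C/C=C\C=C/C(F)(F)F`. The step drawn here, read from left to right, is a [1,5]-sigmatropic hydrogen shift.

Reactant. It is an open chain of six carbons, a conjugated diene with a trifluoromethyl group at one end. Walking along the chain from that group: C1 is a saturated carbon that carries the trifluoromethyl group and two hydrogens, one of them H1. C9 and C8 share a double bond, drawn cis, with C1 and C4 on the same side of it. C4 and C6 share the second double bond, and C6 is the methylene end of the chain. C9, C8 and C4 each carry one hydrogen.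

Product. It is again an open-chain conjugated diene, with the same atoms in the same order. The former H1 now sits on C6, which makes C6 a methyl group at the other end of the chain. C1 carries the trifluoromethyl group and one hydrogen and shares a double bond with C9. C8 and C4 share the second double bond. Both double bonds are drawn cis.

Reading the bonds off the two drawings: H1-C1 breaks and H1-C6 forms. That is one bond broken and one bond made, and both belong to H1, which passes between the two ends of the five-carbon stretch C1, C9, C8, C4, C6. The four bonds along that stretch stay in place and change order: C1-C9 rises to a double bond, C9-C8 drops to a single bond, C8-C4 rises to a double bond, C4-C6 drops to a single bond. The chain has two double bonds on each side of the arrow, shifted by one position.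

What the reacting atoms bear: the trifluoromethyl group sits directly on C1, the carbon that gives up H1. C6, the carbon that takes up H1, bears two hydrogens and no other group. The second hydrogen on C1 stays on C1, and the two hydrogens on C6 stay on C6. None of the bonds of the trifluoromethyl group changes as drawn.

At B3LYP-D3(BJ)/def2-SVP in the gas phase: electronic energies, counted from the minimum at the reactant end of the path; a bond's progress is the share made of its change in Wiberg bond order between the path's two ends. The barrier comes to 35.8 kcal/mol, the reaction energy to +2.6 kcal/mol. The saddle point in numbers: H1-C6 1.40 Å (bond order 0.49) and H1-C1 1.46 Å (bond order 0.43). The 508 steps of its class, computed alike, have a median of 49% for how far the two forming and breaking bonds have come at the saddle point, and eight of ten lie between 47% and 51%; here it is 52% on the mean: this step lies at the upper edge of that span, within a point of its end. Of these steps the half with a reaction energy of -3.4 kcal/mol or under has its saddle points at a median of 49%, the other half at 50%: within a point of each other: in this class the two halves do not part; this step is of the half with the higher reaction energies. Three classes computed alike, in the order of their median reaction energies, each with that median and with the median of how far the bonds have come at its saddle points: 222 steps of the kind a diimide reduction of an alkene: -71.4 kcal/mol, 21%; 43 steps of the kind a 4 pi electrocyclic ring closure of a pentadienyl cation: -19.5 kcal/mol, 29%; this step's own class, 508 steps: -3.4 kcal/mol, 49%. On a next step of this step's class allow for 2 points to either side of the class's median: eight of ten or more of its steps lie within that.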